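The forecaster could see the structures of both sides, the bonds that change, the level, the medium and what was asked. It could see no number from any calculation.

What does the drawing hold? On the left stands one molecule and on the right stand two: `O=[N+]([O-])c1ccc[c:6](-[c:9]2[n:4][o:3][c:8](=O)[o:5]2)c1>>O=[C:8]=[O:3].O=[N+]([O-])c1ccc[c:6]([N:4]=[C:9]=[O:5])c1`.

As drawn, from left to right, this step is a loss of carbon dioxide from a dioxazolone to an isocyanate (the Lossen type).

Which atoms are joined to which? The left side has a five-membered ring made of C9, N4, O3, C8 and O5. C9 carries the benzene ring bearing the nitro group, and the link between the two rings is C6-C9. C8 carries a carbonyl oxygen outside the ring. On the right, C8 has left with O3 and that outer oxygen, while C9 keeps O5 and N4. One bond forms and three break: C6-N4 forms, and C6-C9, N4-O3 and C8-O5 break.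

How high should the climb be? The forecaster reasoned that the ring would need heating to come apart. It inferred a barrier height from that.

How long should the changing bonds be at the saddle point? C6-C9 should stay only partly stretched, since the forecaster pictured a bridged arrangement with the new C6-N4 contact already forming. C8-O5 should be stretched past a normal ester bond, but it should stop short of cleavage.

Where should the transition state lie? The forecaster reasoned that bond breaking would be advanced in N4-O3 and partial in the two carbon bonds. It reasoned that the reaction would be strongly exothermic. The forecaster concluded that the transition state would be central, between early and late.

Now the energies, and the convention behind them: energies are given in electronic energy at ωB97M-V/def2-TZVP//B3LYP-D3(BJ)/def2-SVP in the gas phase, unless something else is named, and a barrier is counted from the reactant at its lowest located minimum. For the step as a whole, the calculation arrives at a reaction energy of -39.3 kcal/mol in electronic energy between the separate, relaxed molecules of the two sides at ωB97M-V/def2-TZVP//B3LYP-D3(BJ)/def2-SVP in the gas phase.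

The climb comes next. Keeping the structures of the saddle point and of the minima on both sides as B3LYP-D3(BJ)/def2-SVP gave them, the barrier in electronic energy above the reactant at its lowest located minimum in the gas phase is 42.4 kcal/mol at B3LYP-D3(BJ)/def2-SVP, 41.6 kcal/mol at B3LYP-D3(BJ)/6-31G(d), 47.4 kcal/mol at PBE0-D3(BJ)/def2-TZVP, 49.1 kcal/mol at ωB97X-D/def2-SVP and 44.8 kcal/mol at ωB97M-V/def2-TZVP. The blind forecast of 38.0 kcal/mol for the barrier in electronic energy above the reactant at its lowest located minimum at ωB97M-V/def2-TZVP//B3LYP-D3(BJ)/def2-SVP in the gas phase came out 6.8 kcal/mol too low.

Does a continuum medium move this barrier? Going from the gas phase to the SMD (solvation model based on density) continuum model of acetonitrile at B3LYP-D3(BJ)/def2-SVP, in electronic energy, moves the barrier, counted from the reactant at its lowest located minimum, by 0.1 kcal/mol, which counts as about the same. For the other medium, going from the gas phase to the SMD (solvation model based on density) continuum model of toluene at B3LYP-D3(BJ)/def2-SVP, in electronic energy, moves the barrier, counted from the reactant at its lowest located minimum, by 0.1 kcal/mol, which counts as about the same.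

What happens to the link between the two rings? The path opens with C6-C9 measuring 1.46 Å at the reactant end of the path and arrives at C6-C9 measuring 1.53 Å at the transition state. The forecast of 1.80 Å for C6-C9 came out 0.27 Å too long.

What about the ring bond to O5? Here the path opens with C8-O5 measuring 1.39 Å at the reactant end of the path and arrives at C8-O5 measuring 2.22 Å at the transition state. The forecast of 1.75 Å for C8-O5 came out 0.47 Å too short.

Two bonds remain to be measured. The nitrogen-oxygen bond begins with N4-O3 measuring 1.40 Å at the reactant end of the path and then stands at N4-O3 measuring 1.91 Å at the transition state. The same structure has C6-N4 measuring 2.17 Å, and the path ends with C6-N4 measuring 1.39 Å at the product end of the path.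

How far has each bond come at the saddle point? The measure for this needs stating: bond orders are Wiberg bond orders in the IAO basis and charges are IAO charges, at B3LYP-D3(BJ)/def2-SVP. The structure has a C6-N4 bond order of 0.15 at the transition state. The two bonds of the departing and remaining fragments carry a C9-O5 bond order of 1.53 and an O3-C8 bond order of 1.69. The bond order of C6-C9 at the transition state, 0.85, is larger than that of N4-O3, 0.36. The bond order of C8-O5 at the transition state, 0.16, is smaller than that of N4-O3, 0.36.

On the oxygen that stays with C9, the path opens with a charge of -0.30 e on O5 at the reactant end of the path and arrives at a charge of -0.47 e on O5 at the transition state.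

The share of each change completed comes last. C6-N4 has made 13% of its change in bond order, and C6-C9 has made 20% of its change in bond order. N4-O3 has made 64% of its change in bond order, and C8-O5 has made 84% of its change in bond order. The forecast that breaking would be further advanced in N4-O3 than in C8-O5 does not hold. The four forming and breaking bonds have made 45% of their change in bond order on average. Along the path the bonds change in one stage. The blind forecast that the transition state would be central holds: the saddle point is central.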